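Here is the step on the board: `CC(C)(C)[C:1]1=[C:7](C)[CH2:5]S[CH2:8]1>>CC(C)(C)[c:1]1[c:7](C)[cH:5]s[cH:8]1.[H][H]`.

The forecaster reasoned that six electrons would move in a cycle here, two from each carbon-hydrogen bond that goes and two from the ring double bond. As drawn, from left to right, this step is a loss of dihydrogen from a five-membered ring (a 1,4-elimination across the ring).

Let us read the drawing slowly. The ring has five atoms: C1, C7, C5, the sulfur and C8. C5 and C8 both flank the sulfur, and each carries one of the hydrogens that leave, H5 on C5 and H8 on C8. C1 and C7 share the double bond; the tert-butyl group stands on C1 and the methyl group on C7. The reacting carbons bear neither group. H8-H5 forms, while H8-C8 and C5-H5 break.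

The forecaster argued that two strong carbon-hydrogen bonds would have to stretch far before the new hydrogen-hydrogen bond and the newly aromatic ring could pay anything back. It reasoned that the gain from making the ring aromatic would be moderate. The forecaster assumed that the sulfur lone pairs would already supply some delocalization, and it expected a barrier somewhat below that of a bare carbocycle. The forecaster thought that the two groups on the double bond would be weak donors with small effects. It reasoned that these effects would be essentially symmetric about C5 and C8, so the two breaking bonds should stretch about equally. It expected C5-H5 to be a touch longer, with the slightly less donating methyl group on its neighbour C7. The forecaster pictured both carbon-hydrogen bonds substantially broken at the transition state and the hydrogen-hydrogen bond advanced. It judged the transition state central, roughly midway along the path.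

Now we turn to the calculation, and we begin with energies. Here the level is B3LYP-D3(BJ)/def2-SVP in the gas phase, energies are told in electronic energy and a barrier is measured from the reactant at its lowest located minimum, save where something else is named. We start with the two ends of the step, where we find a reaction energy of 14.1 kcal/mol at B3LYP-D3(BJ)/def2-SVP in the gas phase, in electronic energy, between the separate, relaxed molecules of the two sides. What stands between those ends? The calculation puts a barrier of 58.4 kcal/mol at B3LYP-D3(BJ)/def2-SVP in the gas phase, in electronic energy, above the reactant at its lowest located minimum. The blind forecast of 46.0 kcal/mol for the barrier in electronic energy above the reactant at its lowest located minimum at B3LYP-D3(BJ)/def2-SVP in the gas phase came out 12.4 kcal/mol too low.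

Next we look at the geometry of the saddle point, one bond at a time. The bond to H8 starts from an H8-C8 distance of 1.10 Å at the reactant end of the path, and then we read an H8-C8 distance of 1.54 Å at the transition state. The forecast of 1.44 Å for H8-C8 came out 0.10 Å too short, which counts as a hit. Across the ring, the bond to H5 has a C5-H5 distance of 1.10 Å at the reactant end of the path, and then a C5-H5 distance of 1.53 Å at the transition state. The forecast of 1.46 Å for C5-H5 came out 0.07 Å too short, which counts as a hit. Between the two hydrogens the optimised structure has an H8-H5 distance of 1.04 Å, and the path ends with an H8-H5 distance of 0.76 Å at the product end of the path.

How far has each bond come by this point? Bond orders are Wiberg bond orders in the IAO basis and charges are IAO charges. The saddle point shows an H8-C8 bond order of 0.46 at the transition state, a C5-H5 bond order of 0.46 and an H8-H5 bond order of 0.44. Inside the ring we find a C8-C1 bond order of 1.26, a C7-C5 bond order of 1.26 and a C1-C7 bond order of 1.55. The hydrogen on C8 carries a charge of 0.14 e on H8 at the reactant end of the path, and then a charge of 0.00 e on H8 at the transition state. Its partner on C5 carries a charge of 0.13 e on H5 at the reactant end of the path, and then a charge of 0.00 e on H5 at the transition state.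

Let us follow the whole path. The path has a single stage, and along the path H8-C8 and C5-H5 change together. H8-C8 has made 52% of its change in bond order at the transition state, and C5-H5 has made 51% of its change in bond order. H8-H5 has made 44% of its change in bond order. On average the three forming and breaking bonds stand at 49% of their change in bond order. The blind forecast that the transition state would be central holds: the saddle point is central.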